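`C[Si](C)(C)C[N+:8]([C-:1](C)[CH:3]=[CH2:4])=[CH2:5]`

When the (trimethylsilyl)methyl group on the nitrogen is swapped for a benzyl group, what happens to this ring closure?

Start with what stays the same. Both reactants carry the same chain of reacting atoms: C4 is double bonded to C3, C3 is bonded to C1, and C1, which holds a methyl group and a negative formal charge, is bonded to N8. N8 has a positive formal charge and is double bonded to C5. Here is the (trimethylsilyl)methyl member as drawn: `C[Si](C)(C)C[N+:8]([C-:1](C)[CH:3]=[CH2:4])=[CH2:5]>>C[Si](C)(C)C[N:8]1[C:1](C)=[CH:3][CH2:4][CH2:5]1`. Here is the benzyl member: `C[C-:1]([CH:3]=[CH2:4])[N+:8](Cc1ccccc1)=[CH2:5]>>C[C:1]1=[CH:3][CH2:4][CH2:5][N:8]1Cc1ccccc1`.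

Read the drawings from left to right. The two ends of the chain, C4 and C5, meet, and C5-C4 forms. C3-C4 drops to a single bond, N8-C5 drops to a single bond, and C1-C3 rises to a double bond. Each drawn product has a five-membered ring.

The one thing changed is the group on N8. That group sits next to a reacting atom: N8 is bonded to C5, an atom that gains a bond, and the group is attached to neither end of the chain.

So what do we want to know? How high is the barrier in each member? How long is C5-C4 at each transition state? Where does each step end?

What follows is electronic energy at ωB97M-V/def2-TZVP on geometries from B3LYP-D3(BJ)/def2-SVP in the gas phase, with each barrier counted from the reactant at its lowest located minimum, wherever nothing else is named. Turning to the effect of the group on the barrier, going from the (trimethylsilyl)methyl member to the benzyl member lowers the barrier in electronic energy above the reactant at its lowest located minimum at ωB97M-V/def2-TZVP//B3LYP-D3(BJ)/def2-SVP in the gas phase by 2.7 kcal/mol, from 11.3 kcal/mol to 8.6 kcal/mol.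

Next, look at each transition state. By bond order is meant the Wiberg bond order in the IAO basis, at B3LYP-D3(BJ)/def2-SVP. The bond to ask about is the one that forms, C5-C4, on the carbon next to N8. In the optimised structures, C5-C4 at the transition state of the (trimethylsilyl)methyl member, 2.45 Å, and that bond at the transition state of the benzyl member, 2.47 Å, are about the same.

And where does each saddle point stand on the path? The transition state is early in both members.

From there each path runs on to its ring. For the whole step, the reaction energy in electronic energy between the reactant and the product, each at its lowest located minimum at ωB97M-V/def2-TZVP//B3LYP-D3(BJ)/def2-SVP in the gas phase for the (trimethylsilyl)methyl member, -43.5 kcal/mol, is higher than that for the benzyl member, -46.8 kcal/mol.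

Last, put the two barriers side by side once more: the barrier in electronic energy above the reactant at its lowest located minimum at B3LYP-D3(BJ)/def2-SVP in the gas phase for the benzyl member, 10.9 kcal/mol, is lower than that for the (trimethylsilyl)methyl member, 12.9 kcal/mol.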